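The task in `COC(=O)C[C:3]#[N+:2][S-:7].C[CH:5]=[CH2:9]>>COC(=O)C[C:3]1=[N:2][S:7][C@H:5](C)[CH2:9]1` is two new bonds, C3-C9 and S7-C5, and no bond breaks outright. C9-C5, the double bond of propene, drops to a single bond. C3-N2 is drawn triple in the nitrile sulfide and double in the product.

Now read the left side atom by atom. The nitrile sulfide is a chain of three atoms, C3, N2 and S7, with a plus charge drawn on N2 and a minus charge on S7. C3 carries a methylene group, and that methylene carries the methyl ester; the bonds of this side chain stay as they are. Propene brings C5, which bears the methyl group, and C9, the methylene end. The drawing fixes the orientation: S7 ends up on C5 and C3 ends up on C9. Each end of the three-atom chain thus takes one carbon of the alkene, and N2 keeps its bond to S7.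

Count round the product: C3, N2, S7, C5 and C9 make a five-membered ring. The two formal charges of the reactant are gone, and the product is drawn neutral. The ester side chain stays on C3 and the methyl group stays on C5, with C9 lying between those two ring carbons. C5 is a stereocentre in the product, and the drawing gives one configuration.

How high is the pass between the two partners and this ring?

Each number in a solvent rests on single points at the gas-phase geometries, in electronic energy at B3LYP-D3(BJ)/def2-SVP, and is set against the gas phase; the barrier is counted from the complex of the two partners; up to 0.5 kcal/mol counts as about the same. The calculation puts the step at a barrier of 12.7 kcal/mol in the gas phase. For acetonitrile, the conductor-like model raises the barrier by 1.0 kcal/mol; SMD raises it by 1.1 kcal/mol. For toluene, the conductor-like model raises the barrier by 0.5 kcal/mol; SMD raises it by 0.7 kcal/mol: the first counts as about the same as in the gas phase. Acetonitrile and toluene leave the barrier about where the other does, 0.5 kcal/mol apart, both in the conductor-like model. The charges are IAO charges. The labelled atoms are C3, N2 and S7 of the nitrile sulfide and C5 and C9 of propene; at them C3-C9 and S7-C5 form, C3-N2 goes from triple to double as drawn, and C9-C5 drops to a single bond. The labelled atoms bear about as much charge, whatever its sign, at the transition state as at the reactant end of the path. Take 100 steps computed alike whose labelled atoms bear about as much charge, signs aside, at the transition state: acetonitrile in the conductor-like model lowers the barrier in 47 of them, leaves it about the same in 35 and raises it in 18; this step is among the 18 with the higher barrier; in SMD acetonitrile raises this step's barrier.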